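`FC(F)(F)[C:7]#[N+:4][O-:1].C1C[C:5](=[O:9])C1`

Bonds to make are C7-O9 and O1-C5, with none broken outright, in `FC(F)(F)[C:7]#[N+:4][O-:1].C1C[C:5](=[O:9])C1>>FC(F)(F)[C:7]1=[N:4][O:1][C:5]2(CCC2)[O:9]1`.

The step drawn here, read from left to right, is a 1,3-dipolar cycloaddition of a nitrile oxide to a carbonyl group.

Note to self, structures in order. The nitrile oxide `[O-:1][N+:4]#[C:7]C(F)(F)F` carries a trifluoromethyl group on C7. C7 is triple-bonded to N4, N4 holds the formal plus charge, and O1, single-bonded to N4, holds the formal minus charge. The carbonyl partner `[O:9]=[C:5]1CCC1` is cyclobutanone, a four-membered carbon ring. Its C5 is the carbonyl carbon, double-bonded to O9 and flanked by two ring methylene groups.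

Pairing to remember: the oxygen end O1 of the nitrile oxide goes onto the carbonyl carbon C5, and the carbonyl oxygen O9 goes onto C7. O9-C5 drops to a single bond. C7-N4 goes from triple to double as drawn.

The product `FC(F)(F)[C:7]1=[N:4][O:1][C:5]2(CCC2)[O:9]1` has a new ring through C7, N4, O1, C5 and O9, with both formal charges gone. C7 now bears N4, O9 and the trifluoromethyl group. C5 now bears O1 and O9 and is the spiro atom shared with the four-membered carbon ring.

In this class two molecules meet at the saddle point; its barriers here are measured from the separated molecules, at B3LYP-D3(BJ)/def2-SVP, gas phase, on that level's own geometries and harmonic frequencies. To the electronic barrier is added the change in zero-point energy, the energy that a molecule's vibrations keep even at absolute zero. This step's barrier goes from 12.9 kcal/mol in electronic energy to 13.7 kcal/mol with zero-point energy: by +0.8 kcal/mol. Over 69 counted steps of the class: a median correction of +1.0 kcal/mol, +0.7 kcal/mol to +1.7 kcal/mol for four in five; this step's correction lies inside that range. An estimate for a further step of the class: its electronic barrier and 1.0 kcal/mol on top, give or take 0.7 kcal/mol; at least four counted steps in five bear that out. The rule's answer for this step is 13.9 kcal/mol, the calculated barrier 13.7 kcal/mol; they part by 0.2 kcal/mol: inside the margin.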